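What happens to the atoms in this step, and how high is its barrier?

Let us start with the drawing and with the groups that sit on the reacting atoms: `CC[C:6](=[O:7])[SiH3:3]>>CC[C:6][O:7][SiH3:3]`. The step drawn here, read from left to right, is a 1,2-shift of silicon from carbon to oxygen in an acylsilane.

Take the left side. C6 is the carbonyl carbon, and it has three neighbours: the ethyl group, O7 through a double bond, and the silyl group through Si3-C6. O7 is bonded to C6 and to no other atom. Si3 bears three hydrogens, and C6 is its fourth neighbour. The two carbons of the ethyl group carry no labels, and no bond of that group changes. The three hydrogens on Si3 also stay where they are. Both molecules are neutral as drawn, and neither holds a ring. Reactant and product are isomers, with the same three carbons, one oxygen, one silicon and eight hydrogens.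

Now for the changes, which all lie among the three labelled atoms. Si3-O7 forms. Si3-C6 breaks. C6-O7 drops to a single bond. The silyl group has therefore changed its point of attachment, and silicon still has four neighbours.

What is new in the product, `CC[C:6][O:7][SiH3:3]`, is the silicon-oxygen bond. O7 now bears both C6 and Si3, and C6 bears the ethyl group and O7: two bonds, no hydrogen and no formal charge, which makes C6 a carbene carbon.

Counted from the reactant at its lowest located minimum: electronic energies, gas phase, geometries from B3LYP-D3(BJ)/def2-SVP throughout. The barrier of this step: 37.0 kcal/mol at B3LYP-D3(BJ)/def2-SVP; 33.4 kcal/mol at B3LYP-D3(BJ)/def2-TZVP; the move, -3.6 kcal/mol. Its class, 81 steps computed alike, has a median of -3.6 kcal/mol for that change, with eight of ten from -4.1 kcal/mol to -3.2 kcal/mol: this step lies inside that span. A next step of this class computed alike: its barrier at B3LYP-D3(BJ)/def2-SVP plus the class's median, give or take 0.5 kcal/mol, is what to expect at B3LYP-D3(BJ)/def2-TZVP: it held in eight of ten or more of these steps. For this step too the sum came within the allowance: 33.4 kcal/mol, 0.0 kcal/mol from its barrier at B3LYP-D3(BJ)/def2-TZVP; with nothing added the two barriers lie 3.6 kcal/mol apart; this step is itself among the 81 steps counted.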